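I start with what is drawn. The reactant is `C/[CH:6]=[C:2](/N)[C:1](=[O:4])[O:7]N`. C6 is an alkene carbon that bears a methyl group and one hydrogen. C2 is its alkene partner and bears an amino group. C2 is also joined to C1, the carbonyl carbon. C1 carries the carbonyl oxygen O4 and the single-bonded oxygen O7. O7 carries an amino group of its own.

Now the product, `C[CH:6]([O:7]N)[C:2](N)=[C:1]=[O:4]`. O7 sits on C6 there, and it still holds its amino group. I list the changes. C6-O7 forms. C1-O7 breaks. C2-C6 drops to a single bond. C1-C2 rises to a double bond. The reacting atoms C1, C2, C6 and O7 make a ring of four atoms at the transition state. O4 stays on C1 throughout.

What would one expect from the structures alone? The forecaster reasoned that nothing else changes, so the shift should go through one transition state without an intermediate. The forecaster judged that giving up the ester for the cumulated product should cost much stabilization. It reasoned that the product should therefore lie above the reactant, and that the transition state should come late. The forecaster thought that O7 must pivot away from C1 and travel across the three carbons, so that breaking at C1 should run ahead of making at C6. The forecaster argued that a shift across such a short chain of carbons should be difficult, and that the cost of the product should add to the barrier.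

Now I walk the path. I need conventions before any number. For the energies, barriers are counted from the minimum at the reactant end of the path; unless something else is named they are given in electronic energy, in the gas phase, at B3LYP-D3(BJ)/def2-SVP. For the bonds, by bond order is meant the Wiberg bond order in the IAO basis.

I look at O7 between its two carbons on the reactant side of the stretch. The calculation gives this position: 26% into the stretch of the path in which the bonds change, the electronic energy at B3LYP-D3(BJ)/def2-SVP in the gas phase stands at 49.5 kcal/mol above the minimum at the reactant end of the path; C6-O7 is 2.13 Å long (bond order 0.14), C1-O7 is 1.48 Å long (0.86).

Next question: where is the top? According to the calculation, the transition state lies at 46% of the stretch of the path in which the bonds change. On the position: the blind forecast that the transition state would be late does not hold: judged by how far the bond changes have come, the transition state is central.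

How high is the top? The calculation gives a 61.6 kcal/mol barrier in electronic energy above the minimum at the reactant end of the path at B3LYP-D3(BJ)/def2-SVP in the gas phase. On the same geometry it gives a 62.5 kcal/mol barrier in electronic energy above the minimum at the reactant end of the path at ωB97M-V/def2-TZVP//B3LYP-D3(BJ)/def2-SVP in the gas phase. On the height: the blind forecast of 45.0 kcal/mol for the barrier in electronic energy above the minimum at the reactant end of the path at B3LYP-D3(BJ)/def2-SVP in the gas phase came out 16.6 kcal/mol too low.

Which of the two bonds to O7 changes before the other? In the calculation, C6-O7 is half changed at 45% of the stretch of the path in which the bonds change, and C1-O7 is half changed at 50% of that stretch. On the sequence: the blind forecast that C1-O7 would change before C6-O7 along the path stays open: the calculation does not settle it.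

How many stages does the path have? On the shape: the forecast that the path would run in one stage holds: along the path the bonds change in one stage.

I finish at the product end and look once more at where O7 stands between C6 and C1. In the calculation, 99% into the stretch of the path in which the bonds change, the electronic energy at B3LYP-D3(BJ)/def2-SVP in the gas phase stands at 39.5 kcal/mol above the minimum at the reactant end of the path; C6-O7 is 1.46 Å long (bond order 0.90), C1-O7 is 2.26 Å long (0.07).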